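Which bonds have to change in `N#CCCC[N:2]1[C:1](=O)[N:4](CCCC#N)[C:7]1=O>>N#CCCC[N:2]=[C:1]=O.N#CCCC[N:4]=[C:7]=O`? N2-C7 breaks and C1-N4 breaks, and no new bond has to join atoms that were apart. The drawn ring has four atoms: N2, C1, N4 and C7. Each of its two carbons bears a doubly bonded oxygen, and each of its two nitrogens bears a chain of three methylene groups ending in a cyano group. N2-C1 rises to a double bond. N4-C7 rises to a double bond as well. The two fragments leave as two molecules of one structure, `N#CCCCN=C=O`. The step drawn here, read from left to right, is an uncatalysed cycloreversion of an isocyanate dimer (a 1,3-diazetidine-2,4-dione), computed in the gas phase.

A sceptic wants three things before trusting any figure for this step. How high is the saddle point? Where do the separated products lie? And how far does each answer differ from one level to another? None of this can be read from the drawing. A barrier is always a barrier at some level, so the origin of the structures comes next. The saddle point and the minima on both sides were optimised at B3LYP-D3(BJ)/def2-SVP, and every other level here is a single point on those structures.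

Unless something else is named, an energy here is an electronic energy at B3LYP-D3(BJ)/def2-SVP in the gas phase and a barrier is counted from the reactant at its lowest located minimum. What, then, does the geometry's own level say about the height? The step has a 34.8 kcal/mol barrier in electronic energy above the reactant at its lowest located minimum at B3LYP-D3(BJ)/def2-SVP in the gas phase. And what lies between the two sides once they are apart? The answer is a reaction energy of 19.3 kcal/mol in electronic energy between the separate, relaxed molecules of the two sides at B3LYP-D3(BJ)/def2-SVP in the gas phase.

The first thing to test is the dispersion term in that level: what is its share of the barrier? At B3LYP-D3(BJ)/def2-SVP, in electronic energy, the D3(BJ) dispersion term moves the barrier, counted from the reactant at its lowest located minimum, by 0.1 kcal/mol: the two values count as about the same. The level that leaves the term out has a 34.9 kcal/mol barrier in electronic energy above the reactant at its lowest located minimum at B3LYP/def2-SVP//B3LYP-D3(BJ)/def2-SVP in the gas phase. Its figure for the two sides is a reaction energy of 10.5 kcal/mol in electronic energy between the separate, relaxed molecules of the two sides at B3LYP/def2-SVP//B3LYP-D3(BJ)/def2-SVP in the gas phase.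

Now a second functional has to be asked the same questions, and the basis set stays as it was. The step shows a 42.4 kcal/mol barrier in electronic energy above the reactant at its lowest located minimum at ωB97X-D/def2-SVP//B3LYP-D3(BJ)/def2-SVP in the gas phase. Beside that stands a reaction energy of 25.2 kcal/mol in electronic energy between the separate, relaxed molecules of the two sides at ωB97X-D/def2-SVP//B3LYP-D3(BJ)/def2-SVP in the gas phase. How large is the shift against the geometry's own level? In electronic energy in the gas phase, the change from B3LYP-D3(BJ)/def2-SVP to ωB97X-D/def2-SVP//B3LYP-D3(BJ)/def2-SVP raises the barrier, counted from the reactant at its lowest located minimum, by 7.6 kcal/mol.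

One question remains: what do other basis sets give when this second functional is kept? The first of them brings a 37.7 kcal/mol barrier in electronic energy above the reactant at its lowest located minimum at ωB97X-D/def2-TZVP//B3LYP-D3(BJ)/def2-SVP in the gas phase. For the two sides it brings a reaction energy of 16.2 kcal/mol in electronic energy between the separate, relaxed molecules of the two sides at ωB97X-D/def2-TZVP//B3LYP-D3(BJ)/def2-SVP in the gas phase. Its shift needs stating as well: in electronic energy in the gas phase, the change from B3LYP-D3(BJ)/def2-SVP to ωB97X-D/def2-TZVP//B3LYP-D3(BJ)/def2-SVP raises the barrier, counted from the reactant at its lowest located minimum, by 2.9 kcal/mol. The last basis set brings a 37.6 kcal/mol barrier in electronic energy above the reactant at its lowest located minimum at ωB97X-D/6-311+G(d,p)//B3LYP-D3(BJ)/def2-SVP in the gas phase. Its two sides are separated by a reaction energy of 17.5 kcal/mol in electronic energy between the separate, relaxed molecules of the two sides at ωB97X-D/6-311+G(d,p)//B3LYP-D3(BJ)/def2-SVP in the gas phase. The same check applies once again: in electronic energy in the gas phase, the change from B3LYP-D3(BJ)/def2-SVP to ωB97X-D/6-311+G(d,p)//B3LYP-D3(BJ)/def2-SVP raises the barrier, counted from the reactant at its lowest located minimum, by 2.8 kcal/mol.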